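How far does swapping one group move the barrier when a sulfur ring opens? Start with the drawings, as you always can with nothing but a pencil. The first reaction is `C[Si](C)(C)C[C@H:6]1[C:2](C)=[CH:4][S:8]1>>C[Si](C)(C)C/[CH:6]=[C:2](\C)[CH:4]=[S:8]`, and the second is `CC(C)O[C@@H:6]1[C:2](C)=[CH:4][S:8]1>>CC(C)O/[CH:6]=[C:2](\C)[CH:4]=[S:8]`. Each reactant is a four-membered ring of one sulfur and three carbons, and its ring double bond carries a methyl group.

What happens to that ring? S8-C6 breaks, and the ring opens to a chain. Read the two ends of each reaction and you see the other changes: S8-C4 rises to a double bond, C2-C6 rises to a double bond, and C4-C2 drops to a single bond.

What differs between the two reactions? The group on C6. That atom loses a bond, and the varied group sits directly on it. In the isopropoxy member, an oxygen is attached to C6. In the (trimethylsilyl)methyl member, a methylene carbon is attached there, and that carbon carries the silicon.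

This leaves three open questions for you. Does the swap touch the barrier? Does it touch how far the breaking bond has gone at the transition state? Does it touch where the step ends? Take them in turn.

For the energies, unless something else is named, barriers are counted from the reactant at its lowest located minimum and given in electronic energy, in the gas phase, at ωB97M-V/def2-TZVP//B3LYP-D3(BJ)/def2-SVP. What happens to the barrier, then? From the isopropoxy member to the (trimethylsilyl)methyl member the barrier in electronic energy above the reactant at its lowest located minimum at ωB97M-V/def2-TZVP//B3LYP-D3(BJ)/def2-SVP in the gas phase goes up by 7.0 kcal/mol, from 14.4 kcal/mol to 21.4 kcal/mol.

Now go to the transition state of each member. Which bond do you ask about? S8-C6, the breaking bond, with the varied group at its C6 end. By bond order is meant the Wiberg bond order in the IAO basis, at B3LYP-D3(BJ)/def2-SVP. Put the two saddle points side by side, and the share of its change in bond order that S8-C6 has made at the transition state of the isopropoxy member, 52%, and that at the transition state of the (trimethylsilyl)methyl member, 48%, are about the same. And where does each saddle point sit on its path? The transition state is central in both members.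

Now turn to the other end of the step, the open chain in each member. The reaction energy in electronic energy between the reactant and the product, each at its lowest located minimum at ωB97M-V/def2-TZVP//B3LYP-D3(BJ)/def2-SVP in the gas phase for the isopropoxy member, -9.6 kcal/mol, is lower than that for the (trimethylsilyl)methyl member, -6.9 kcal/mol.

To see for yourself how far the effect on the barrier hangs on the method, look at one further comparison, where the barrier in electronic energy above the reactant at its lowest located minimum at B3LYP-D3(BJ)/def2-SVP in the gas phase for the (trimethylsilyl)methyl member, 15.9 kcal/mol, is higher than that for the isopropoxy member, 8.8 kcal/mol.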